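`COCC[C:4]1(F)[N:2]=[N:1]1>>COCC[C:4]F.[N:2]#[N:1]`

`N#CC[C:4]1([F:9])[N:2]=[N:1]1>>N#CC[C:4][F:9].[N:2]#[N:1]`

The two reactions drawn here belong to one class: read from left to right, each is a loss of dinitrogen from a diazirine to a carbene.

The single change between the two structures is one group: the methoxymethyl member carries a methoxymethyl group where the cyano member carries a cyano group. In each molecule this group stands on a methylene carbon, and that methylene carbon is bonded to C4. The changed group is bonded to none of the reacting atoms; its place is on the atom next to C4. Each reactant is a diazirine, a three-membered ring of C4, N1 and N2, with N1 and N2 joined by a double bond. C4 also bears a fluorine atom and the methylene carbon. In both reactions C4-N1 and C4-N2 break, the ring opens, and N2-N1, double in the ring, is a triple bond in the product. Each member gives dinitrogen, made up of N1 and N2, and a carbene at C4, which bears the fluorine atom and the methylene carbon with its group.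

Which barrier is the lower is said only for gaps over 1.0 kcal/mol; the geometries come from B3LYP-D3(BJ)/def2-SVP for both levels; all barriers here are electronic energies in the gas phase; a barrier means, for both members, the height above the reactant at its lowest located minimum.

For the methoxymethyl member the barrier at B3LYP-D3(BJ)/def2-SVP is 36.7 kcal/mol, for the cyano member it is 36.3 kcal/mol; at 0.4 kcal/mol apart the two are too close to call.

The methoxymethyl member comes to a barrier of 38.2 kcal/mol at ωB97M-V/def2-TZVP, the cyano member to one of 36.7 kcal/mol; the gap is 1.5 kcal/mol, and the lower barrier is the cyano member's.

Set against B3LYP-D3(BJ)/def2-SVP, ωB97M-V/def2-TZVP moves the methoxymethyl member's barrier by +1.5 kcal/mol and the cyano member's by +0.4 kcal/mol; the gap, the cyano member's barrier less the methoxymethyl member's, goes from -0.4 kcal/mol to -1.5 kcal/mol: a move of 1.1 kcal/mol.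

For the 102 pairs counted in this class, which 78 reactions make up, by size, the median move is 0.6 kcal/mol for a barrier and 0.6 kcal/mol for a gap, and eight gaps of ten move by 1.2 kcal/mol or less; taken over the 60 pairs whose gap is called at B3LYP-D3(BJ)/def2-SVP: the same order at ωB97M-V/def2-TZVP in 58, the other order in none, too close to call in 2; the class's count takes in this pair too.

When a further pair of the class is taken up, the gap at B3LYP-D3(BJ)/def2-SVP stands for the gap at ωB97M-V/def2-TZVP, give or take 1.2 kcal/mol in eight cases of ten; the barriers themselves move no further in this class: 0.6 kcal/mol in the median against 0.6 kcal/mol; how true either level is lies outside these numbers.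

This pair's own move of the gap, 1.1 kcal/mol, lies within the 1.2 kcal/mol that covers eight cases of ten; the order of the two is too close to call at B3LYP-D3(BJ)/def2-SVP and called at ωB97M-V/def2-TZVP, with the cyano member the lower.

How often such an estimate holds was counted on some computed cases of the class; for further cases it may hold less often.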